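`[CH2:2]=[O+:9][O-:1].c1csc([CH:8]=[CH2:3])c1>>c1csc([CH:8]2[CH2:2][O:9][O:1][CH2:3]2)c1`

`[CH2:2]=[O+:9][O-:1].Fc1cccc([CH:8]=[CH2:3])c1>>Fc1cccc([CH:8]2[CH2:2][O:9][O:1][CH2:3]2)c1`

The pair shown is made of two reactions of a single class: each time, from left to right as drawn, a 1,3-dipolar cycloaddition of a carbonyl oxide to an alkene.

Single change between the two: the group on C8, 2-thienyl in the 2-thienyl member, 3-fluorophenyl in the 3-fluorophenyl member. Left-hand side, both members: two molecules. One is the carbonyl oxide, a chain of C2, O9 and O1, with the methylene carbon C2 doubly bonded to O9, a formal plus charge on O9 and a formal minus charge on O1. The other is the alkene, with C8 doubly bonded to the methylene carbon C3. Right-hand side: one molecule, with a five-membered ring of C8, C2, O9, O1 and C3, three carbons and two oxygens. New on the right: C2-C8 forms and O1-C3 forms. C2-O9 drops to a single bond, C8-C3 drops to a single bond, and the two formal charges are gone. Where the group sits: directly on C8, one of the atoms whose bonds change, an alkene carbon on the left and a ring carbon on the right. In the 2-thienyl member, C8 is bonded to the ring carbon next to sulfur. In the 3-fluorophenyl member, the fluorine is on the ring, with one ring carbon between its own carbon and the carbon bonded to C8.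

Only the kind of energy changes; level and medium stay B3LYP-D3(BJ)/def2-SVP and the gas phase; right-hand side less left-hand side, taken between the separate, relaxed molecules of the two sides: that is either member's reaction energy; the four numbers rest on the structures optimised at B3LYP-D3(BJ)/def2-SVP, on which the harmonic frequencies are computed at the same level; two reaction energies within 1.0 kcal/mol of each other are too close to call; otherwise the more negative one is named as the lower; in the free energies the temperature is 298.15 K and each molecule is an ideal gas at 1 atm; two molecules end as one in both reactions: translation and rotation are given up for vibration, a loss of entropy that the free energy counts and the electronic energy does not.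

The 2-thienyl member's reaction energy in electronic energy amounts to -63.0 kcal/mol, the 3-fluorophenyl member's to -64.6 kcal/mol; the two differ by 1.6 kcal/mol, with the 3-fluorophenyl member the lower.

In free energy, -45.4 kcal/mol is computed as the reaction energy of the 2-thienyl member, -46.4 kcal/mol as that of the 3-fluorophenyl member; the two differ by 1.0 kcal/mol: too close to call.

Run the 3-fluorophenyl member's reaction forwards and the 2-thienyl member's backwards, on paper: the energy of that exchange is the 3-fluorophenyl member's reaction energy less the 2-thienyl member's.

Between electronic energy and free energy the shifts in reaction energy are +17.6 kcal/mol for the 2-thienyl member, +18.2 kcal/mol for the 3-fluorophenyl member: the difference goes from -1.6 kcal/mol to -1.0 kcal/mol, a change of 0.6 kcal/mol.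

The count for this class covers 196 pairs built from 175 reactions: signs aside, the median is 17.9 kcal/mol for a reaction energy's shift and 0.4 kcal/mol for a difference's change, and 0.8 kcal/mol bounds the change in eight pairs out of ten; 136 pairs can be ranked in electronic energy, and in free energy the ranking is unchanged in 121, reversed in none and lost, as too close, in 15; the pairs counted for the class include this pair.

If a further pair from the class is to be judged, take the difference as it stands in electronic energy and use that value in free energy: eight pairs out of ten stay within 0.8 kcal/mol; the lower member stays the lower in 121 of 136 pairs that can be ranked; for a single reaction energy the median shift is 17.9 kcal/mol: at least twice a difference's 0.4 kcal/mol; the counts compare one setting with the other and give no verdict on the harmonic treatment.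

This pair's own difference changes by 0.6 kcal/mol between the two settings, within the rule's 0.8 kcal/mol; the 3-fluorophenyl member lies lower in electronic energy, while in free energy no lower member can be named.

How often such an estimate holds was counted on some computed cases of the class; for further cases it may hold less often.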